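State which bonds change in the step `COC(=O)C[N+:6](=[CH2:7])[O-:4].CN(C)[C:3]#[N:8]>>COC(=O)C[N:6]1[CH2:7][N:8]=[C:3](N(C)C)[O:4]1`, where its transition state lies and how high its barrier is.

Start with what stands on the reacting atoms. In `[CH2:7]=[N+:6]([O-:4])CC(=O)OC`, N6 carries a formal positive charge and O4, bonded to it, a formal negative charge. N6 is also double-bonded to C7, a bare methylene end, and singly bonded to a methylene group that leads on to the methyl ester. The ester group thus sits on none of the reacting atoms. In `CN(C)[C:3]#[N:8]`, C3 bears the dimethylamino group and is triple-bonded to N8, which carries nothing further. The reacting ends are therefore C7 and O4 on one molecule, N8 and C3 on the other.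

Two bonds form: C7-N8 and O4-C3. C7-N6 is drawn double on the left and single on the right, and N8-C3 is drawn triple on the left and double on the right. The right-hand side shows neither formal charge. It holds a five-membered ring. Going round that ring, one meets N6, C7, N8, C3 and O4, with the ester arm still on N6 and the dimethylamino group still on C3.

As drawn, from left to right, this step is a 1,3-dipolar cycloaddition of a nitrone to a cyano group.

The level is B3LYP-D3(BJ)/def2-SVP in the gas phase, the energies are given in electronic energy and a barrier is counted from the complex of the two partners, unless something else is named. By bond order is meant the Wiberg bond order in the IAO basis, by charge the IAO charge.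

How far apart do C7 and N8 stand, and O4 and C3, at a point on the climb? The point at 27% of the stretch of the path in which the bonds change has an electronic energy at B3LYP-D3(BJ)/def2-SVP in the gas phase of 11.2 kcal/mol above the complex of the two partners, with 2.34 Å for C7-N8 (bond order 0.14), 2.26 Å for O4-C3 (0.15).

Where does the transition state lie? The transition state is reached at 47% of the stretch of the path in which the bonds change.

How high is the barrier? The climb comes out as a barrier of 14.5 kcal/mol at B3LYP-D3(BJ)/def2-SVP in the gas phase, in electronic energy, above the complex of the two partners, beside a barrier of 16.4 kcal/mol at ωB97M-V/def2-TZVP//B3LYP-D3(BJ)/def2-SVP in the gas phase, in electronic energy, above the complex of the two partners.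

How far have the bond changes come at the transition state? Judged by how far the bond changes have come at the transition state, 33% on average (under 40% early, over 60% late), the transition state is early; the per cent of the stretch says where it lies on the way, which is another measure. The path has a single stage.

How do the pairs C7, N8 and O4, C3 stand at the close of the stretch? The point at 100% of the stretch of the path in which the bonds change has an electronic energy at B3LYP-D3(BJ)/def2-SVP in the gas phase of 23.0 kcal/mol below the complex of the two partners, with 1.49 Å for C7-N8 (bond order 0.98), 1.45 Å for O4-C3 (0.93).

At 100% of that stretch the path is not yet at its end: the energy there lies 5.9 kcal/mol above the minimum at the product end of the path. The calculation gives a -28.9 kcal/mol reaction energy at B3LYP-D3(BJ)/def2-SVP in the gas phase, in electronic energy, between the minima at the two ends of the path.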